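Student: For `C[N:8]([C:3]#N)/[CH:1]=[N:2]/O>>C/[N:8]=[CH:1]/[N:2](O)[C:3]#N`, how far apart do two kinds of calculation put the barrier, and what do I allow for on a next step of this sort?

Tutor: N2-C3 has to be made and N8-C3 has to be broken. The steps of one class all share one pattern of changing bonds between the same elements; in this step a carbon-nitrogen bond forms, a carbon-nitrogen bond breaks, a carbon-nitrogen single bond becomes a double bond and a carbon-nitrogen double bond becomes a single bond; the members are steps that start from one molecule, taken from two public data sets and computed anew. The sorting looks at the changing bonds and at which of them share an atom, at nothing beyond in the molecule; the members hold up to 9 non-hydrogen atoms.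

Let us read the drawing slowly. The two molecules are isomers, open chains without formal charges. In the reactant N8 has three single bonds: one to a methyl group, one to C1 and one to C3, the carbon of a cyano group. C1 carries one hydrogen and is joined to N2 by a double bond, and N2 carries a hydroxyl group. The cyano group stands on one end of the three-atom chain N8, C1, N2 and passes to the other end. At the saddle point N8, C1, N2 and C3 form a ring of four atoms. In the product, C1-N8 rises to a double bond and N2-C1 drops to a single bond. N2 now bears the hydroxyl group, the cyano group and C1, and N8 bears the methyl group and C1.

Electronic energies in the gas phase, barriers from the minimum at the reactant end of the path; both levels on geometries from B3LYP-D3(BJ)/def2-SVP. The barrier of this step: 52.3 kcal/mol at M06-2X/def2-TZVP; 50.9 kcal/mol at ωB97M-V/def2-TZVP; the move, -1.4 kcal/mol. That move has a median of -1.7 kcal/mol in its class (83 steps computed alike) and runs from -2.7 kcal/mol to -1.2 kcal/mol in eight of ten: this step lies inside that span. The barrier at M06-2X/def2-TZVP with the class's median added came within 1.0 kcal/mol of the barrier at ωB97M-V/def2-TZVP in eight of ten or more of these steps: allow for as much on a next step of the class. With nothing added this step's barriers at M06-2X/def2-TZVP and at ωB97M-V/def2-TZVP lie 1.4 kcal/mol apart; adding the median gives 50.6 kcal/mol and leaves 0.3 kcal/mol: within the allowance. This step belongs to the 83 steps counted.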